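How far apart do the exo and endo paths lie when a three-atom dipole adds across an alkene carrying an ethyl group and two methyl groups?

The reaction as drawn is `[CH2:5]=[NH+:9][CH2-:8].CC[CH:4]=[C:3](C)C>>CC[C@@H:4]1[CH2:5][NH:9][CH2:8][C:3]1(C)C`. The dipole `[CH2:5]=[NH+:9][CH2-:8]` is a chain of three atoms with N9 in the middle. C5 is joined to N9 by a double bond and C8 by a single bond; N9 carries a positive formal charge and C8 a negative one. Both ends of the chain are methylene ends. The alkene `CC[CH:4]=[C:3](C)C` has its double bond between C3 and C4, and its two carbons are unlike. C3 carries two methyl groups and no hydrogen, while C4 carries the ethyl group and one hydrogen.

The drawing pairs the ends of the two partners. Two bonds form, C5-C4 and C8-C3, and a ring of five atoms closes: N9, C5, C4, C3 and C8. C4-C3 drops to a single bond, and C5-N9 drops to a single bond. In the drawn product N9 is a neutral ring nitrogen with one hydrogen, flanked by the ring methylene carbons C5 and C8, and the formal charges are gone.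

The new bonds are identical on both paths, and C4 is the one ring carbon with four different substituents. As drawn, the exo path ends in `CC[C@@H:4]1[CH2:5][NH:9][CH2:8][C:3]1(C)C` and the endo path in `CC[C@H:4]1[CH2:5][NH:9][CH2:8][C:3]1(C)C`, but these two structures, which differ in the configuration at C4, are mirror images, and each path gives both. The names exo and endo belong to the two transition states, and the reference group for them is the ethyl group.

Progress along a bond is judged by its change in bond order, and bond orders are Wiberg bond orders in the IAO basis, at B3LYP-D3(BJ)/def2-SVP. Three questions are open. At each transition state, which of the two new bonds is the shorter, and have the two come equally far? How high does each path climb? And what separates the two transition states?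

Take the exo path. In the optimised structure, C8-C3 at the exo transition state, 2.43 Å, is shorter than C5-C4, 2.54 Å. Length and progress are separate questions. On progress, C8-C3 and C5-C4 are about equally far along at the exo transition state.

The endo path poses the same two questions for the same two bonds. Here the calculation finds that C5-C4 at the endo transition state, 2.50 Å, is longer than C8-C3, 2.46 Å. At the endo transition state, C5-C4 and C8-C3 are about equally far along. As for the place of the saddle point along the reaction, the transition state is early in both paths.

How high, then, do the two saddle points stand? Energies are given in electronic energy at ωB97M-V/def2-TZVP//B3LYP-D3(BJ)/def2-SVP in the gas phase and a barrier is counted from the separated molecules, unless something else is named. From the two optimised structures, the barrier in electronic energy above the separated molecules at ωB97M-V/def2-TZVP//B3LYP-D3(BJ)/def2-SVP in the gas phase on the endo path, 4.0 kcal/mol, and that on the exo path, 3.3 kcal/mol, are about the same. Expressed as a gap, the barrier in electronic energy above the separated molecules at ωB97M-V/def2-TZVP//B3LYP-D3(BJ)/def2-SVP in the gas phase of the exo path and that of the endo path lie 0.7 kcal/mol apart, which counts as about the same. The exo path and the endo path lie too close to name a winner.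

What, then, can be set side by side at the two transition states? Three quantities can be dealt with at once: the two paths are about the same in the C8-C3 distance, the share of its change in bond order that C5-C4 has made and the share of its change in bond order that C8-C3 has made, all at the transition state. The bond still to compare across the paths is C5-C4. C5-C4 at the endo transition state, 2.50 Å, is shorter than that bond at the exo transition state, 2.54 Å.

What of the finished ring at the end of each path? For the two products, the reaction energy in electronic energy between the separate, relaxed molecules of the two sides at ωB97M-V/def2-TZVP//B3LYP-D3(BJ)/def2-SVP in the gas phase on the endo path, -71.5 kcal/mol, and that on the exo path, -71.5 kcal/mol, are about the same. The two barriers can also be read at the geometry's own level, where the barrier in electronic energy above the separated molecules at B3LYP-D3(BJ)/def2-SVP in the gas phase on the endo path, 1.6 kcal/mol, and that on the exo path, 1.2 kcal/mol, are about the same.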